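Question: what changes in the step `CC(C)(C)[C:8]1=[C:7](C)[CH2:6][S:3](=O)(=O)[CH2:5]1>>CC(C)(C)[C:8]([C:7](C)=[CH2:6])=[CH2:5].O=[S:3]=O`, and what is its reaction energy?

In the reactant `C[C:7]1=[C:8](C(C)(C)C)[CH2:5][S:3](=O)(=O)[CH2:6]1`, a tert-butyl group sits on C8 and a methyl group on C7; these two carbons share the double bond drawn in the ring and stand next to the methylene carbons C5 and C6, which are both bonded to the sulfur atom S3.

The step drawn here, read from left to right, is a cheletropic loss of sulfur dioxide from a 3-sulfolene to a diene.

The reactant is a single five-membered ring of four carbon atoms and one sulfur atom, and the sulfur bears two oxygen atoms. C5 has C8 as its carbon neighbour, and C6 has C7. As drawn, C5-S3 and C6-S3 are two different bonds, with the tert-butyl group on the carbon next to C5 and the methyl group on the carbon next to C6.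

The product side holds two separate molecules. One is the open-chain diene `[CH2:6]=[C:7](C)[C:8](=[CH2:5])C(C)(C)C`, and the other is sulfur dioxide `O=[S:3]=O`, which contains S3. Two bonds break: C5-S3 and C6-S3. No new bond joins atoms that stood apart in the reactant. Instead, C5-C8 rises to a double bond, C7-C6 rises to a double bond, and C8-C7 drops to a single bond. C5 and C6 are the two methylene ends of the diene, and C8 and C7 are its inner carbons.

A single level serves throughout, B3LYP-D3(BJ)/def2-SVP in the gas phase, for geometries and harmonic frequencies too; for both reaction energies the reactant side's energy is taken off the product side's: a difference between the separate, relaxed molecules of the two sides; the class is one in which one molecule becomes two; free energies are for ideal gases at 298.15 K, each species at 1 atm. For this step the calculation gives a reaction energy of 10.9 kcal/mol in electronic energy and of -5.3 kcal/mol in free energy: its correction is -16.2 kcal/mol. One molecule ends as two, so vibration has turned into free motion: the entropy term alone comes to -13.5 kcal/mol; the remaining -2.7 kcal/mol of the correction comes from zero-point energy and thermal enthalpy. Whatever the class, over 8,144 computed steps in which one molecule becomes two, the largest with 24 non-hydrogen atoms, the median correction is -15.1 kcal/mol, four in five from -17.1 kcal/mol to -13.3 kcal/mol; a step of an unknown class can go by this: take 15.1 kcal/mol off its electronic reaction energy, give or take 2.0 kcal/mol. The margin is too narrow for some kinds of splitting, though, which take off about 18 kcal/mol. Set apart as this class, 493 counted steps show a median correction of -16.5 kcal/mol, with -17.4 kcal/mol to -15.9 kcal/mol for four in five; the step told here stands inside that range. To estimate the reaction energy in free energy of a further step of this class, take 16.5 kcal/mol off its electronic reaction energy and allow 0.9 kcal/mol (how far that range reaches from its median); the margins told here describe the correction's spread, not the reaction energy's accuracy. Worked on this step, the rule by the count of molecules gives -4.2 kcal/mol; computed: -5.3 kcal/mol; 1.1 kcal/mol apart, inside the count's margin of 2.0 kcal/mol. By the class's rule the estimate is 10.9 kcal/mol less 16.5 kcal/mol, or -5.6 kcal/mol: a gap of 0.3 kcal/mol to the computed -5.3 kcal/mol, inside that rule's margin of 0.9 kcal/mol; here the class's rule comes nearer. A basis as small as def2-SVP describes oxidised sulfur poorly. This step's electronic reaction energy is better taken from ωB97M-V/def2-TZVP, which on the same geometries gives +19.3 kcal/mol. In free energy that makes +3.1 kcal/mol, which is uphill, not downhill.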